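The bonds to be made and broken are read from the reaction as drawn: `C[C:6]1=[C:2](C=O)[C:1](=[O:4])[C:9](=[O:10])[N:3]1C>>C/[C:6]([C:2](C=O)=[C:1]=[O:4])=[N:3]\C.[C-:9]#[O+:10]`. The step drawn here, read from left to right, is a loss of carbon monoxide from a pyrrole-2,3-dione to an imidoylketene. N3-C9 and C9-C1 break, and no bond forms between atoms that are apart in the reactant. The reactant `C[C:6]1=[C:2](C=O)[C:1](=[O:4])[C:9](=[O:10])[N:3]1C` is a five-membered ring. Its ring atoms are N3, C6, C2, C1 and C9; C6 and C2 are joined by a double bond, and C1 and C9 each bear a carbonyl oxygen, O4 on C1 and O10 on C9. N3 carries a methyl group, C6 a second methyl group and C2 a formyl group. Breaking both bonds at C9 removes that atom from the ring with O10, and the pair leaves as carbon monoxide, `[C-:9]#[O+:10]`, drawn with a triple bond between C9 and O10, a formal negative charge on C9 and a formal positive charge on O10. The other product, `C/[N:3]=[C:6](\C)[C:2](=[C:1]=[O:4])C=O`, is an open chain. In it, N3-C6 rises to a double bond, C2-C6 drops to a single bond, and C1-C2 rises to a double bond. The ketene unit runs through C2, C1 and O4, and the neighbours of N3 are now C6 and its methyl carbon. One set of geometries, optimised at B3LYP-D3(BJ)/def2-SVP, serves both levels; a reaction energy is the difference between the separate, relaxed molecules of the two sides; the energies are electronic, in the gas phase. This step's reaction energy reads 40.1 kcal/mol at B3LYP/def2-SVP and 44.2 kcal/mol at B3LYP-D3(BJ)/def2-SVP; the shift is +4.1 kcal/mol. For this class (226 counted steps), shifts run from +3.4 kcal/mol to +4.2 kcal/mol in eight cases of ten, with a median of +3.9 kcal/mol; this step is among those counted and lies inside that span. For a further step in this class, its reaction energy at B3LYP/def2-SVP plus 3.9 kcal/mol stands for the one at B3LYP-D3(BJ)/def2-SVP, allowing 0.5 kcal/mol (how far the span above reaches from its median); such a margin covers the move from one level to the other and says nothing of the error left at the second. On this step: 40.1 kcal/mol plus 3.9 kcal/mol gives 44.0 kcal/mol; at B3LYP-D3(BJ)/def2-SVP the calculation gives 44.2 kcal/mol; the difference, 0.2 kcal/mol, is inside the margin. B3LYP-D3(BJ)/def2-SVP puts this step's reaction energy too high: on the same geometries ωB97M-V/def2-TZVP gives +32.8 kcal/mol.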